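`FC(F)(F)[C:8]([CH:3]=[CH2:5])=[CH2:6].O=C/[CH:4]=[CH:7]/C(F)(F)F`

Notes to self on this step. Start with the groups on the reacting atoms. C8 carries a trifluoromethyl group; its neighbours are C3 and the methylene end C6, and C3 is bonded to the other methylene end, C5. In the second molecule, C4 bears the formyl group and C7 bears a trifluoromethyl group. As drawn: `FC(F)(F)[C:8]([CH:3]=[CH2:5])=[CH2:6].O=C/[CH:4]=[CH:7]/C(F)(F)F>>O=C[C@@H:4]1[CH2:6][C:8](C(F)(F)F)=[CH:3][CH2:5][C@H:7]1C(F)(F)F`. As drawn, from left to right, this step is a Diels-Alder reaction.

Two bonds form, C5-C7 and C6-C4. C3-C8 rises to a double bond. C5-C3, C8-C6 and C7-C4 each drop to a single bond. In the calculation the transition state is endo, with formyl as the reference group, and s-cis.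

The forecaster reasoned that the aldehyde and the trifluoromethyl group would both pull density from the dienophile's alkene. It reasoned that the trifluoromethyl group on the diene would deactivate it and spoil the donor-acceptor match. The barrier should then sit above that of a plain diene with an enal. The forecaster expected a further cost from the substituents on both dienophile carbons. The forecaster reasoned that trading two pi bonds for two sigma bonds would make the step strongly downhill. It expected the adjacent substituents of the electron-poor product to take some of that back.

Now the energies. The level is ωB97M-V/def2-TZVP//B3LYP-D3(BJ)/def2-SVP in the gas phase and the energies are given in electronic energy, unless something else is named; a barrier is counted from the separated molecules. The calculation gives a barrier in electronic energy above the separated molecules at ωB97M-V/def2-TZVP//B3LYP-D3(BJ)/def2-SVP in the gas phase that comes to 13.1 kcal/mol. The blind forecast of 24.0 kcal/mol for the barrier in electronic energy above the separated molecules at ωB97M-V/def2-TZVP//B3LYP-D3(BJ)/def2-SVP in the gas phase was 10.9 kcal/mol too high.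

Next comes zero-point energy, with a barrier in electronic energy with zero-point energy above the separated molecules at ωB97M-V/def2-TZVP//B3LYP-D3(BJ)/def2-SVP in the gas phase that comes to 14.7 kcal/mol. Enthalpy brings a barrier in enthalpy above the separated molecules at ωB97M-V/def2-TZVP//B3LYP-D3(BJ)/def2-SVP in the gas phase that comes to 14.0 kcal/mol. Harmonic free energy brings a barrier in free energy (harmonic, 1 atm) above the separated molecules at ωB97M-V/def2-TZVP//B3LYP-D3(BJ)/def2-SVP in the gas phase that comes to 28.5 kcal/mol.

Grimme's treatment of low modes gives each vibration an entropy between that of a harmonic oscillator and that of a free rotor, closer to the rotor the softer the vibration, while zero-point energy and enthalpy stay harmonic. That treatment yields a barrier in free energy (low modes after Grimme, 1 atm) above the separated molecules at ωB97M-V/def2-TZVP//B3LYP-D3(BJ)/def2-SVP in the gas phase that comes to 29.5 kcal/mol.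

Then the standard state changes. The harmonic treatment now gives a barrier in free energy (harmonic, 1 M) above the separated molecules at ωB97M-V/def2-TZVP//B3LYP-D3(BJ)/def2-SVP in the gas phase that comes to 26.7 kcal/mol. The low-mode treatment gives a barrier in free energy (low modes after Grimme, 1 M) above the separated molecules at ωB97M-V/def2-TZVP//B3LYP-D3(BJ)/def2-SVP in the gas phase that comes to 27.6 kcal/mol.

Last, where the step leads. The path ends with a reaction energy in electronic energy between the minima at the two ends of the path at ωB97M-V/def2-TZVP//B3LYP-D3(BJ)/def2-SVP in the gas phase that comes to -49.5 kcal/mol. The geometry level has a reaction energy in electronic energy between the minima at the two ends of the path at B3LYP-D3(BJ)/def2-SVP in the gas phase that comes to -47.4 kcal/mol. The separated molecules show a reaction energy in electronic energy between the separate, relaxed molecules of the two sides at ωB97M-V/def2-TZVP//B3LYP-D3(BJ)/def2-SVP in the gas phase that comes to -52.8 kcal/mol. The blind forecast of -30.0 kcal/mol for the reaction energy in electronic energy between the separate, relaxed molecules of the two sides at ωB97M-V/def2-TZVP//B3LYP-D3(BJ)/def2-SVP in the gas phase was 22.8 kcal/mol too high.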